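Notes to self on this rearrangement. Start from the drawing: `C=COCC(=C)c1ncco1`, with labels `c1coc([C:8]([CH2:6][O:2][CH:9]=[CH2:5])=[CH2:3])n1`. C8 carries the oxazole ring, attached through the ring carbon that sits between the ring oxygen and the ring nitrogen. C8 has two further neighbours: the methylene end C3, joined by a double bond, and the methylene C6, joined by a single bond. C6 holds O2, and O2 holds the vinyl group, with C9 as its inner carbon and C5 as its methylene end. Apart from the chain atoms themselves, only hydrogen sits on C3, C6, C9 and C5. The one group on the whole chain is the ring on C8. Read this way, the molecule is an allyl vinyl ether, with C3, C8 and C6 as the allyl half and O2, C9 and C5 as the vinyl ether half.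

The change is a Claisen rearrangement: `c1coc([C:8]([CH2:6][O:2][CH:9]=[CH2:5])=[CH2:3])n1>>c1coc([C:8](=[CH2:6])[CH2:3][CH2:5][CH:9]=[O:2])n1`. C5-C3 forms and O2-C6 breaks. C9-O2 rises to a double bond, and so does C6-C8, while C5-C9 and C8-C3 each drop to a single bond. The product, `[CH2:6]=[C:8]([CH2:3][CH2:5][CH:9]=[O:2])c1ncco1`, keeps the ring on C8, now with C6 as the methylene end, and has an aldehyde at the other end of the chain, made of C9 and O2.

So where is the fork? The bonds offer none: both paths make and break exactly the same ones, from the same reactant to the same product. The reacting atoms C3, C8, C6, O2, C9 and C5 form a ring of six atoms at the transition state, and the two paths go by the shape of that ring: one is the chair, the other the boat.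

The forecaster reasoned from the two halves and how they stack. The chair should keep the two halves staggered. The boat would bring C8 and O2 into eclipsed arrangements with their partners. It would also place the termini C3 and C5 with worse orbital alignment. The forecaster judged that the substituents would do little to upset this. With C9 and C5 unsubstituted, no terminal group would be forced axial in the chair. The forecaster thought that the oxazole ring on the central carbon would not tell chair from boat strongly. Its conjugation should act on both transition states alike and soften the difference slightly. The forecaster expected that the chair path would have the lower barrier, and it guessed a definite size for the gap.

Energies now, on one convention: unless something else is named, an energy here is an electronic energy at ωB97M-V/def2-TZVP on geometries from B3LYP-D3(BJ)/def2-SVP in the gas phase, and a barrier is counted from the reactant at its lowest located minimum. The blind forecast that the chair path would have the lower barrier holds: the barrier in electronic energy above the reactant at its lowest located minimum at ωB97M-V/def2-TZVP//B3LYP-D3(BJ)/def2-SVP in the gas phase on the boat path, 36.5 kcal/mol, is higher than that on the chair path, 31.2 kcal/mol. As for the size of the separation, the blind forecast of 5.0 kcal/mol for the gap by which the chair path would lie below the other, both barriers taken in electronic energy above the reactant at its lowest located minimum at ωB97M-V/def2-TZVP//B3LYP-D3(BJ)/def2-SVP in the gas phase, came out 0.3 kcal/mol too small, which counts as a hit.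

Side by side, the barrier in electronic energy above the reactant at its lowest located minimum at ωB97M-V/def2-TZVP//B3LYP-D3(BJ)/def2-SVP in the gas phase of the chair path lies 5.3 kcal/mol below that of the boat path. For this pair, the chair path is favoured over the boat path, of the paths computed.

Now the saddle points themselves, with one convention for reading them: by bond order is meant the Wiberg bond order in the IAO basis, by charge the IAO charge, at B3LYP-D3(BJ)/def2-SVP. Where on the path do they stand? The transition state is central in both paths. Next, the bonds and the atoms of the ring: the two paths are about the same in the share of its change in bond order that C5-C3 has made, the share of its change in bond order that O2-C6 has made, the charge on O2, the charge on C6 and the charge on C3, all at the transition state. C5 is the vinyl terminus that takes up the new bond to C3. At this atom, the charge on C5 at the boat transition state, -0.33 e, is more negative than that at the chair transition state, -0.30 e.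

Then the product side. Both paths end in the same aldehyde, and the reaction energy in electronic energy between the separate, relaxed molecules of the two sides at ωB97M-V/def2-TZVP//B3LYP-D3(BJ)/def2-SVP in the gas phase on the boat path, -18.3 kcal/mol, and that on the chair path, -18.3 kcal/mol, are about the same. Last, the barriers at the level of the geometries: the barrier in electronic energy above the reactant at its lowest located minimum at B3LYP-D3(BJ)/def2-SVP in the gas phase on the chair path, 27.7 kcal/mol, is lower than that on the boat path, 32.0 kcal/mol.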